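What would a forecaster think first on seeing these structures and nothing else? Here they are, with the reacting atoms labelled: `C[C:6](=[CH2:2])[C:4](F)=[CH2:8].Clc1ccccc1[CH:7]=[O:9]>>C[C:6]1=[C:4](F)[CH2:8][O:9][C@H:7](c2ccccc2Cl)[CH2:2]1`. The step drawn here, read from left to right, is a hetero-Diels-Alder reaction of a diene with a heterodienophile. Partner A is `[CH2:2]=[C:6](C)[C:4](=[CH2:8])F`, which bears C2, C4, C6 and C8, and partner B is `[O:9]=[CH:7]c1ccccc1Cl`, which bears C7 and O9. The forecaster reasoned that the diene would act as the nucleophile and the carbonyl carbon as the electrophile.

Read the drawing with me. C2 and C8 are the two methylene ends of partner A. C6 carries the methyl group and C4 carries the fluorine. C7 is the aldehyde carbon of partner B, and O9 is its oxygen. Two bonds form, C2-C7 and C8-O9, so a ring of six atoms closes. C6-C4 rises to a double bond, and C2-C6, C4-C8 and C7-O9 drop to single bonds.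

How high a barrier should you look for? The forecaster reasoned that an uncatalysed addition of an aldehyde to a diene should be slow because the carbonyl group is a weak partner.

And the lengths of the new bonds? The forecaster expected the methyl group on C6 to raise the electron density at C2. It reasoned that C2-C7 should therefore lead the way. The forecaster thought the oxygen end of the carbonyl group would be a poor electrophile, and it expected C8-O9 to lag. The forecaster expected C2-C7 to be substantially formed at the transition state and C8-O9 to stay considerably longer.

What about the overall look of that transition state? The forecaster pictured one bond well formed and the other barely begun, yet it concluded that the transition state would be central overall.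

Now open the calculation. The path runs in one stage, and the saddle point has a single imaginary frequency of 550i cm-1. Start with the new carbon-carbon bond. The optimised structure has C2-C7 measuring 2.08 Å at the transition state. The forecast of 2.05 Å for C2-C7 proved 0.03 Å too short, which counts as a hit. And the new bond to oxygen? In the same structure you find C8-O9 measuring 1.96 Å. The forecast of 2.45 Å for C8-O9 proved 0.49 Å too long. The finished ring has C2-C7 measuring 1.54 Å at the product end of the path and C8-O9 measuring 1.41 Å. Look at the motion itself: of the stretching of the two forming bonds in the imaginary mode, C2-C7 makes up 55%.

For the energies, unless the sentence names something else, read every energy as electronic energy at ωB97M-V/def2-TZVP on geometries from B3LYP-D3(BJ)/def2-SVP in the gas phase and every barrier as measured from the separated molecules. The path computed for this step runs through the exo saddle point. Begin with the frontier orbitals of the two molecules. On one side you have the HOMO of partner A at -6.6 eV at B3LYP-D3(BJ)/def2-SVP and the LUMO of partner A at -0.9 eV at B3LYP-D3(BJ)/def2-SVP. Opposite it stand the HOMO of partner B at -7.2 eV at B3LYP-D3(BJ)/def2-SVP and the LUMO of partner B at -2.2 eV at B3LYP-D3(BJ)/def2-SVP. Now compare the two pairings across the partners. The gap from the HOMO of partner B to the LUMO of partner A at B3LYP-D3(BJ)/def2-SVP, 6.3 eV, is larger than the gap from the HOMO of partner A to the LUMO of partner B at B3LYP-D3(BJ)/def2-SVP, 4.4 eV.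

What does the whole step come to? The calculation arrives at a reaction energy of -25.9 kcal/mol between the separate, relaxed molecules of the two sides, in electronic energy at ωB97M-V/def2-TZVP//B3LYP-D3(BJ)/def2-SVP in the gas phase.

And how high is the barrier? On the geometries optimised at B3LYP-D3(BJ)/def2-SVP, the saddle point's and those of the minima on both sides, the barrier in electronic energy above the separated molecules in the gas phase comes to 21.2 kcal/mol at B3LYP-D3(BJ)/def2-SVP, 20.7 kcal/mol at B3LYP-D3(BJ)/6-31G(d), 21.7 kcal/mol at PBE0-D3(BJ)/def2-TZVP, 28.3 kcal/mol at ωB97X-D/def2-TZVP and 27.1 kcal/mol at ωB97M-V/def2-TZVP. The blind forecast of 28.0 kcal/mol for the barrier in electronic energy above the separated molecules at ωB97M-V/def2-TZVP//B3LYP-D3(BJ)/def2-SVP in the gas phase proved 0.9 kcal/mol too high, which counts as a hit.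

One convention comes in before you read the bonds: by bond order is meant the Wiberg bond order in the IAO basis, by charge the IAO charge, at B3LYP-D3(BJ)/def2-SVP. The saddle point carries a bond order of 0.46 for C2-C7 at the transition state and a bond order of 0.41 for C8-O9. Across the diene frame it carries a bond order of 1.36 for C6-C4, a bond order of 1.38 for C2-C6 and a bond order of 1.40 for C4-C8. The carbonyl link has a bond order of 1.39 for C7-O9. Where has the charge gone? Partner A has given up 0.24 e of charge at the transition state, and partner B has taken up 0.24 e of charge at the transition state.

How far have the new bonds come? Along the path C2-C7 and C8-O9 change together. C2-C7 has made 47% of its change in bond order at the transition state, and C8-O9 has made 42% of its change in bond order. On average the two forming bonds stand at 45% of their change in bond order. The blind forecast that the transition state would be central holds: the transition state is central.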